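In `O=[C:3]=[C:8](F)F.FC(F)(F)[C:5]#[C:6]Cc1ccccc1>>O=[C:3]1[C:8](F)(F)[C:5](C(F)(F)F)=[C:6]1Cc1ccccc1` two bonds have to be made, C8-C5 and C3-C6, and no bond has to be broken outright. The ketene `O=[C:3]=[C:8](F)F` brings C3, its carbonyl carbon, which keeps the oxygen, and C8, which carries both fluorines. The alkyne `FC(F)(F)[C:5]#[C:6]Cc1ccccc1` brings C5, which bears the trifluoromethyl group, and C6, which bears the benzyl group. C8-C5 joins the fluorinated carbon to the carbon with the trifluoromethyl group, and C3-C6 joins the carbonyl carbon to the carbon with the benzyl group. C8-C3 drops to a single bond. C6-C5, a triple bond in the alkyne, stands as a double bond in `O=C1C(Cc2ccccc2)=C(C(F)(F)F)C1(F)F`. The ring of that product, as drawn, has four members. The step drawn here, read from left to right, is a [2+2] cycloaddition of a ketene with an alkyne to a cyclobutenone.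

The saddle point of this step and the minima on both sides of it were optimised at B3LYP-D3(BJ)/def2-SVP. Every other level named here is a single point on those geometries. The comparison covers these levels and this one saddle point, and it passes no judgement on which of them is right. What does the dispersion term do to the barrier? What does going to ωB97X-D/def2-SVP do to it, and what does going to ωB97X-D/def2-TZVP do? How high is the barrier at each level, and what reaction energy belongs to each?

For the values that serve as reference, here the level is B3LYP-D3(BJ)/def2-SVP in the gas phase, energies are told in electronic energy and a barrier is measured from the complex of the two partners, save where something else is named. The dispersion term opens the series: at B3LYP-D3(BJ)/def2-SVP, in electronic energy, the D3(BJ) dispersion term moves the barrier, counted from the complex of the two partners, by 0.1 kcal/mol: the two values count as about the same. A change of functional on the same basis set comes next: with B3LYP-D3(BJ)/def2-SVP as the reference, ωB97X-D/def2-SVP//B3LYP-D3(BJ)/def2-SVP gives a barrier, counted from the complex of the two partners, that is 2.6 kcal/mol higher, in electronic energy in the gas phase. A change of basis set then closes the series: with B3LYP-D3(BJ)/def2-SVP as the reference, ωB97X-D/def2-TZVP//B3LYP-D3(BJ)/def2-SVP gives a barrier, counted from the complex of the two partners, that is 2.0 kcal/mol higher, in electronic energy in the gas phase.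

Now the barriers themselves, in the same order of levels. The geometry's own level yields a barrier that comes to 13.5 kcal/mol above the complex of the two partners, in electronic energy at B3LYP-D3(BJ)/def2-SVP in the gas phase. The single point with the dispersion term removed yields a barrier that comes to 13.6 kcal/mol above the complex of the two partners, in electronic energy at B3LYP/def2-SVP//B3LYP-D3(BJ)/def2-SVP in the gas phase. The third value in the series is a barrier that comes to 16.1 kcal/mol above the complex of the two partners, in electronic energy at ωB97X-D/def2-SVP//B3LYP-D3(BJ)/def2-SVP in the gas phase. The series closes with a barrier that comes to 15.5 kcal/mol above the complex of the two partners, in electronic energy at ωB97X-D/def2-TZVP//B3LYP-D3(BJ)/def2-SVP in the gas phase.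

The two ends of the path remain, taken in the same order. The geometry's own level returns a reaction energy of -66.2 kcal/mol between the minima at the two ends of the path, in electronic energy at B3LYP-D3(BJ)/def2-SVP in the gas phase. The single point with the dispersion term removed returns a reaction energy of -67.7 kcal/mol between the minima at the two ends of the path, in electronic energy at B3LYP/def2-SVP//B3LYP-D3(BJ)/def2-SVP in the gas phase. The third value is a reaction energy of -73.5 kcal/mol between the minima at the two ends of the path, in electronic energy at ωB97X-D/def2-SVP//B3LYP-D3(BJ)/def2-SVP in the gas phase. The series ends with a reaction energy of -69.8 kcal/mol between the minima at the two ends of the path, in electronic energy at ωB97X-D/def2-TZVP//B3LYP-D3(BJ)/def2-SVP in the gas phase.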